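How high is the barrier when a cobalt hydride gives up its hydrogen to an alkene held on the metal? That question sits at the heart of this catalytic step, and the drawing is the place to begin. Here is the step, from the hydride at the start to the alkyl at the end: `[CoH:3]<-1(<-[C-]#[O+])(<-[P:2](C)(c2ccccc2)C)(<-[C-]#[O+])<-[CH:1](=[CH2:4]1)CN(C(=O)C(C)C)c1occ(C)n1>>[Co:3](<-[C-]#[O+])(<-[C-]#[O+])([CH2:4][CH2:1]CN(C(=O)C(C)C)c1nc(C)co1)<-[P:2](C)(C)c1ccccc1`. What happens here is a hydride shift from cobalt to the inner carbon of a bound alkene. Read the metal first: Co3 carries H3 and holds the alkene C1-C4 side-on. The ligands on Co3 at the start include dimethylphenylphosphine and two carbon monoxide ligands. C1 also carries the amide arm, an isobutyramide whose nitrogen holds a methyloxazole ring, and C4 is the bare end of the alkene. C1-H3 forms, and Co3-H3 and Co3-C1 pass into an agostic contact. At the end C4 is bonded to Co3 as an alkyl carbon, and C1 carries the former H3 beside the amide arm. At the end H3 and C1 are held by Co3 in an agostic contact, which the drawing does not show. The alkene starts turned across the bond from Co3 to H3 and must line up on the way. At the start P2 stands opposite H3 on Co3, and at the end it stands beside H3. Behind both geometries and energies stands OrbMol v2, which is a neural network potential; OrbMol v2 was fitted to ωB97M-V/def2-TZVPD, and a small network trained at this level on similar steps corrected both geometries and energies. The complex was treated as a singlet throughout.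

The forecaster saw the structures, the type of step, the method and a remark on the start, and no number. The forecaster read the start as an electron-rich cobalt centre with H3 and P2 on one axis and the alkene lying among the carbon monoxide ligands. It reasoned that the alkene had to rotate while H3 bent away from its place opposite P2, and it judged that the lost back-donation from the metal made up a large part of a moderate barrier. It expected the hydrogen transfer itself to be easy, as hydrogen moves with a nondirectional orbital and the strongly donating phosphine opposite weakens the metal-hydrogen bond. It saw only mild crowding at the saddle point, with C1 taking H3 while the unhindered end C4 held the metal, and it gave the amide arm little direct electronic say. It reasoned that a hydrogen on the new chain, or possibly the amide oxygen, could lean into the vacant site of the alkyl, and it judged the bonds lost and gained roughly balanced, leaving the step slightly downhill. It pictured the saddle point as an agostic arrangement, with H3 still near Co3 and C1-H3 still long.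

Energies are gas-phase electronic energy, counted from the starting form. The path climbs to a saddle point 8.8 kcal/mol above the start. The path started from one starting conformer. The second minimum sits 3.0 kcal/mol above the first. The profile also holds a return barrier of 5.8 kcal/mol. Zero-point energy is left out of the electronic energies, and a hydrogen moves in this step. Forms with the ligands rearranged were not computed. No other reactive group of the molecule was examined.

Now the moving hydrogen. At the transition state C1-H3 is 1.62 Å, at the end 1.16 Å. Co3-H3 is 1.46 Å at the start, 1.49 Å in the transition state and 1.77 Å at the end. Co3-C1 passes from 2.08 Å through 2.11 Å at the saddle point to 2.23 Å. The rest of the frame follows. Co3-C4 is 2.06 Å at the saddle and 1.95 Å at the end. C1-C4 goes from 1.39 Å at the start to 1.41 Å at the saddle point and to 1.50 Å at the end. At the start Co3-P2 is 2.25 Å, at the saddle point 2.17 Å, at the end 2.18 Å. At the transition state the angle C4-Co3-H3 comes to 88°, and the angle Co3-H3-C1 measures 85° at the saddle point.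

Now the forecast beside the calculation. For the barrier the forecast came to 12.0 kcal/mol, 3.2 kcal/mol too high. For end minus start the forecast was -3.0 kcal/mol, 6.0 kcal/mol too low. For C1-H3 at the transition state the forecast stood at 1.65 Å, 0.03 Å too long. The guess of 1.51 Å for Co3-H3 in the transition structure ended up 0.02 Å too long. The drawing fixed which carbon ends on cobalt, and the calculation did not choose it.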